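`CC(C)(C)[C:4]1=[CH:2][C@H:7]2[C:5](C)=[CH:1][C@@H:11]1[C:9](=O)[O:3]2>>CC(C)(C)[c:4]1[cH:11][cH:1][c:5](C)[cH:7][cH:2]1.O=[C:9]=[O:3]`

`C[C:5]1=[CH:1][C@@H:11]2[C:9](=O)[O:3][C@H:7]1[CH:2]=[C:4]2c1ccc([N+](=O)[O-])cc1>>C[c:5]1[cH:1][cH:11][c:4](-c2ccc([N+](=O)[O-])cc2)[cH:2][cH:7]1.O=[C:9]=[O:3]`

Taken from left to right as drawn, each of the two reactions is a retro-Diels-Alder loss of carbon dioxide from the bicyclic adduct of a 2-pyrone and an alkyne.

The single change: the tert-butyl member has a tert-butyl group on C4 where the 4-nitrophenyl member has a 4-nitrophenyl group. On the left-hand side of each reaction stands one molecule, a bicycle whose bridgehead carbons C7 and C11 are joined by three two-atom bridges: C2 and C4 with a double bond between them, C1 and C5 with a double bond between them and a methyl group on C5, and the lactone unit of C9 and O3. On the right-hand side stand two molecules: carbon dioxide, built from C9, O3 and the carbonyl oxygen, and a benzene ring made of C1, C2, C4, C5, C7 and C11. In both reactions two bonds break, C11-C9 and C7-O3, and no bond appears between atoms that were unconnected on the left. O3-C9 rises to a double bond. Within the six-membered carbon ring, C11-C1, C11-C4, C5-C7 and C7-C2 gain double-bond character, while the double bonds C1-C5 and C4-C2 become bonds of the benzene ring. On the left-hand side the varied group sits on the alkene carbon C4, itself an atom of that ring and next to C11, which carries the breaking bond C11-C9. On the right-hand side it sits on the same atom, now a benzene carbon para to C5. The nitro group of the 4-nitrophenyl member lies further off, at the para position of the group's own ring.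

At neither level is a structure relaxed again: reactants and products stand as optimised at B3LYP-D3(BJ)/def2-SVP; either member's reaction energy is a difference between the separate, relaxed molecules of the two sides: right-hand side less left-hand side; lower means further towards the negative; at 1.0 kcal/mol or less apart, two reaction energies are too close to call; the reaction energies compared are electronic ones, for the gas phase.

The reaction energies at B3LYP-D3(BJ)/def2-SVP are -42.2 kcal/mol (the tert-butyl member) and -45.6 kcal/mol (the 4-nitrophenyl member); the difference comes to 3.4 kcal/mol, and the lower value belongs to the 4-nitrophenyl member.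

At ωB97M-V/def2-TZVP the tert-butyl member shows a reaction energy of -38.4 kcal/mol, the 4-nitrophenyl member one of -42.2 kcal/mol; the difference comes to 3.8 kcal/mol, and the lower value belongs to the 4-nitrophenyl member.

The 4-nitrophenyl member's reaction energy less the tert-butyl member's equals the energy of an exchange on paper, in which the 4-nitrophenyl member's reaction runs forwards and the tert-butyl member's backwards.

From B3LYP-D3(BJ)/def2-SVP to ωB97M-V/def2-TZVP, +3.8 kcal/mol is the shift of the tert-butyl member's reaction energy and +3.4 kcal/mol that of the 4-nitrophenyl member's; the difference between the two changes by 0.4 kcal/mol, from -3.4 kcal/mol to -3.8 kcal/mol.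

The count for this class covers 329 pairs built from 247 reactions: a pair's difference changes by a median of 0.3 kcal/mol, against 3.7 kcal/mol for a reaction energy alone, both as sizes; in eight pairs out of ten the change is 0.6 kcal/mol or less; a lower member can be named at B3LYP-D3(BJ)/def2-SVP in 250 pairs: at ωB97M-V/def2-TZVP the same member is lower in 230, the other in none, and the call is too close in 20; the pairs counted for the class include this pair.

For a pair of the class that was not counted, no correction is applied: the difference at B3LYP-D3(BJ)/def2-SVP is taken over at ωB97M-V/def2-TZVP, and eight times out of ten that misses by 0.6 kcal/mol or less; the lower member stays the lower in 230 of 250 pairs that can be ranked; one reaction energy alone shifts by 3.7 kcal/mol in the median, at least double the 0.3 kcal/mol of a difference; whether either level is right in itself, these counts do not say.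

Held against that rule, this pair's difference changes by 0.4 kcal/mol, within the rule's 0.6 kcal/mol; the ranking is the same both times: the 4-nitrophenyl member lies lower at B3LYP-D3(BJ)/def2-SVP and at ωB97M-V/def2-TZVP.

How often such an estimate holds was counted on some computed cases of the class; for further cases it may hold less often.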